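`C[C:4](=[CH2:8])[C:2](F)=[CH2:3].C/[N:9]=[CH:6]/c1ccncc1`

The bonds change in a ring of six reacting atoms at the saddle point, C3, C2, C4, C8, N9 and C6, in the reaction `C[C:4](=[CH2:8])[C:2](F)=[CH2:3].C/[N:9]=[CH:6]/c1ccncc1>>C[C:4]1=[C:2](F)[CH2:3][C@@H:6](c2ccncc2)[N:9](C)[CH2:8]1`. The step drawn here, read from left to right, is a hetero-Diels-Alder reaction of a diene with a heterodienophile. In `[CH2:8]=[C:4](C)[C:2](=[CH2:3])F`, C2 carries the fluorine and C4 the methyl group, while C3 and C8 are the two methylene ends. In `C/[N:9]=[CH:6]/c1ccncc1`, C6 carries the pyridine ring and N9 a methyl group, and these two atoms share a double bond. C3-C6 forms at one end of the diene and C8-N9 forms at the other. C6-N9 drops to a single bond, as do C3-C2 and C4-C8, while C2-C4 rises to a double bond. The drawn product `C[C:4]1=[C:2](F)[CH2:3][C@@H:6](c2ccncc2)[N:9](C)[CH2:8]1` has a ring of six atoms, with the fluorine on C2 and the methyl group on C4.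

The saddle point, endo in shape, and the minima on both sides were optimised at B3LYP-D3(BJ)/def2-SVP; every other level named below is a single point on those structures. How high does the saddle point stand above the separated molecules? What energy separates the two sides of the step? And how far do these numbers differ from level to level?

Energies are given in electronic energy at B3LYP-D3(BJ)/def2-SVP in the gas phase and a barrier is counted from the separated molecules, unless something else is named. The calculation finds a barrier of 17.9 kcal/mol above the separated molecules, in electronic energy at B3LYP-D3(BJ)/def2-SVP in the gas phase. The step as a whole comes with a reaction energy that comes to -31.3 kcal/mol between the separate, relaxed molecules of the two sides, in electronic energy at B3LYP-D3(BJ)/def2-SVP in the gas phase.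

The first single point uses B3LYP/def2-SVP. On the optimised structures it yields a barrier of 31.1 kcal/mol above the separated molecules, in electronic energy at B3LYP/def2-SVP//B3LYP-D3(BJ)/def2-SVP in the gas phase. For the step as a whole, the same single point yields a reaction energy that comes to -21.3 kcal/mol between the separate, relaxed molecules of the two sides, in electronic energy at B3LYP/def2-SVP//B3LYP-D3(BJ)/def2-SVP in the gas phase. With B3LYP-D3(BJ)/def2-SVP as the reference, B3LYP/def2-SVP//B3LYP-D3(BJ)/def2-SVP gives a barrier, counted from the separated molecules, that is 13.2 kcal/mol higher, in electronic energy in the gas phase.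

The second single point uses M06-2X/def2-TZVP. The saddle point then carries a barrier of 24.4 kcal/mol above the separated molecules, in electronic energy at M06-2X/def2-TZVP//B3LYP-D3(BJ)/def2-SVP in the gas phase. For the step as a whole, this single point yields a reaction energy that comes to -30.7 kcal/mol between the separate, relaxed molecules of the two sides, in electronic energy at M06-2X/def2-TZVP//B3LYP-D3(BJ)/def2-SVP in the gas phase. With B3LYP-D3(BJ)/def2-SVP as the reference, M06-2X/def2-TZVP//B3LYP-D3(BJ)/def2-SVP gives a barrier, counted from the separated molecules, that is 6.5 kcal/mol higher, in electronic energy in the gas phase.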